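`CO[B:8](OC)[C@H:1]1[CH:9]=[CH:4][CH:7]=[C:3]1c1ccncc1>>CO[B:8](OC)[C@@H:9]1[CH:1]=[C:3](c2ccncc2)[CH:7]=[CH:4]1`

`CO[B:8](OC)[C@@H:1]1[CH:9]=[CH:4][CH:7]=[C:3]1C#N>>CO[B:8](OC)[C@H:9]1[CH:1]=[C:3](C#N)[CH:7]=[CH:4]1`

As drawn, from left to right, either reaction is a [1,5]-sigmatropic shift of a boryl group around a cyclopentadiene ring.

Both reactions start from the same ring and the same boron group. The ring is a five-membered carbocycle, and the boron atom carries two methoxy groups. In each reactant B8 is bonded to C1, the saturated ring carbon, which also bears one hydrogen. Around the ring, C1 is joined to C9 and to C3, C9 to C4, C4 to C7, and C7 to C3; C9, C4 and C7 each bear one hydrogen. In the same step B8-C9 forms and B8-C1 breaks, so boron passes from C1 to its ring neighbour C9. Within the ring, C1-C3 rises to a double bond and C4-C7 rises to a double bond, while C9-C4 drops to a single bond and C7-C3 drops to a single bond. The group that differs stands on C3: in the 4-pyridyl member it is a pyridine ring bonded through the carbon opposite its nitrogen, and in the cyano member it is a cyano group. C3 is directly bonded to C1, the atom that loses boron, and C1 stands between C3 and C9, the atom that gains it. Each product is an isomer of its reactant, with C9 as the saturated ring carbon, bearing B8 and one hydrogen, and with the group still on C3.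

All barriers here come from one level, B3LYP-D3(BJ)/def2-SVP, in the gas phase; the zero of both barriers is the reactant at its lowest located minimum; which barrier is the lower is said only for gaps over 1.0 kcal/mol; both kinds of energy rest on the geometries computed at B3LYP-D3(BJ)/def2-SVP, and the harmonic frequencies are computed there too; a free energy here means 298.15 K and an ideal gas at 1 atm for every molecule. For the 4-pyridyl member the barrier in electronic energy is 14.8 kcal/mol, for the cyano member it is 16.2 kcal/mol; the 4-pyridyl member's is the lower by 1.4 kcal/mol. The 4-pyridyl member comes to a barrier of 14.6 kcal/mol in free energy, the cyano member to one of 15.3 kcal/mol; with 0.7 kcal/mol between the two, the barriers are too close to call. With the change of the kind of energy the 4-pyridyl member's barrier moves by -0.2 kcal/mol and the cyano member's by -0.9 kcal/mol; with its sign, as the cyano member's barrier less the 4-pyridyl member's, the gap reads +1.4 kcal/mol and then +0.7 kcal/mol: a move of 0.7 kcal/mol. Over 71 counted pairs, made of 53 reactions of this class, a single barrier moves by a median of 0.6 kcal/mol, the gap of a pair by a median of 0.3 kcal/mol, signs left aside; eight of ten gaps stay within 0.7 kcal/mol; the order that is called in electronic energy, in 45 pairs, stands in free energy in 36, is turned round in none and is too close to call in 9; this pair is one of those counted. If a further pair of this class is in question, the estimate of the gap in free energy is the gap in electronic energy, to within 0.7 kcal/mol in eight cases of ten; the barriers themselves move at least twice as far: 0.6 kcal/mol in the median against 0.3 kcal/mol; these numbers leave aside how near the harmonic treatment comes to the truth. Worked on this pair: a move of 0.7 kcal/mol, within the allowance of 0.7 kcal/mol; the 4-pyridyl member has the lower barrier in electronic energy; in free energy the two are too close to call.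

How often such an estimate holds was counted on some computed cases of the class; for further cases it may hold less often.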